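What happens to the atoms in this step, and how high is its barrier?

Let us begin with the groups on the reacting atoms, in the reaction as drawn: `CC(=O)O[C:3](CCC/[CH:1]=[CH:6]/[CH:2]=[CH2:8])=[CH2:5]>>CC(=O)O[C@@:3]12CCC[C@@H:1]1[CH:6]=[CH:2][CH2:8][CH2:5]2`. C3 carries an acetoxy group through its oxygen, a double bond to the methylene end C5, and a chain of three methylene groups. That chain runs from C3 to C1, so both reacting parts belong to one molecule. C1 carries one hydrogen and the chain, and it stands at one end of the diene: the C6-C1 double bond, the single link C2-C6, and the C8-C2 double bond. C6 and C2 carry one hydrogen each, and C8 is a methylene end.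

As drawn, from left to right, this step is an intramolecular Diels-Alder reaction.

The diene is the run of C1, C6, C2 and C8, and its partner is the alkene of C3 and C5. Two bonds form in the same step: C8-C5 forms between the two methylene ends, and C1-C3 forms between the two carbons that hold the chain. Within the diene, C8-C2 drops to a single bond, C6-C1 drops to a single bond, and C2-C6 rises to a double bond. In the alkene, C5-C3 drops to a single bond.

The product, `CC(=O)O[C@:3]12[CH2:5][CH2:8][CH:2]=[CH:6][C@H:1]1CCC2`, has two new rings that share C1-C3: a six-membered ring of C1, C6, C2, C8, C5 and C3, and a five-membered ring of C1, C3 and the three chain carbons. C3 now bears the acetoxy oxygen and three ring carbons, and C1 bears one hydrogen and three ring carbons.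

Both barriers are electronic energies in the gas phase, counted from the reactant at its lowest located minimum, on geometries from B3LYP-D3(BJ)/def2-SVP.

The barrier of this step: 27.8 kcal/mol at B3LYP/def2-SVP; 22.1 kcal/mol at B3LYP-D3(BJ)/def2-SVP; the move, -5.7 kcal/mol.

The 329 steps of its class computed alike show -7.3 kcal/mol in the median for that change, eight of ten between -9.0 kcal/mol and -4.6 kcal/mol: this step lies inside that span.

What to allow for on a next step of this class computed alike: 2.7 kcal/mol around the barrier at B3LYP/def2-SVP with the class's median added, as in eight of ten or more of these steps.

This step's own sum, 20.5 kcal/mol, misses its barrier at B3LYP-D3(BJ)/def2-SVP by 1.6 kcal/mol: within the allowance.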